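What could the forecaster see? It had the structures of both molecules, the bonds that change, the level of theory and the medium. It had no energy, no length, no bond order and no charge from the calculation. The reaction as drawn is `C/[N+:1]([CH2-:9])=[CH:6]/C.C[C:3](C)=[CH:4]OC(F)(F)F>>C[N:1]1[CH2:9][C:3](C)(C)[C@H:4](OC(F)(F)F)[C@H:6]1C`.

As drawn, from left to right, this step is a 1,3-dipolar cycloaddition of an azomethine ylide to an alkene.

Partner A is `[CH2-:9]/[N+:1](C)=[CH:6]\C`, which bears N1, C6 and C9, and partner B is `C[C:3](C)=[CH:4]OC(F)(F)F`, which bears C3 and C4. Two new bonds form, C6-C4 and C9-C3, and they close a ring of five atoms that holds N1. Around that ring, C3 carries two methyl groups, C4 carries the trifluoromethoxy group and a hydrogen, C6 carries a methyl group and a hydrogen, and C9 is a plain methylene end. N1 carries a methyl group.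

How high should the climb be? The forecaster reasoned that a dipole bearing only alkyl groups would lie high in energy. It thought that an enol ether would also be rich in electrons. It reasoned that the trifluoromethyl group would damp the donation from oxygen and make the alkene a somewhat better acceptor. The forecaster concluded that the pairing would still be weakly polarized, and that the barrier would be of middling height.

How long should the forming bonds be? The forecaster reasoned that C3, with its two methyl groups, would be the hardest reacting atom to reach. It expected the approach of C9 to that carbon to be slow, and it expected C9-C3 to stay long. The forecaster argued that the acceptor character of the alkene would sit at C4. It expected C6 to bond there first, and it expected C6-C4 to be clearly the shorter contact.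

Where should the transition state lie on the path? The forecaster concluded that both forming bonds would still be long at that point, and that the transition state would sit early on the way to the ring.

Now the calculation, and the energies come first. Unless something else is named, an energy here is an electronic energy at ωB97X-D/def2-TZVP on geometries from B3LYP-D3(BJ)/def2-SVP in the gas phase and a barrier is counted from the complex of the two partners. The whole step comes with a -57.7 kcal/mol reaction energy at ωB97X-D/def2-TZVP//B3LYP-D3(BJ)/def2-SVP in the gas phase, in electronic energy, between the minima at the two ends of the path. The way up to the transition state passes over a barrier of 12.2 kcal/mol at ωB97X-D/def2-TZVP//B3LYP-D3(BJ)/def2-SVP in the gas phase, in electronic energy, above the complex of the two partners. The blind forecast of 14.0 kcal/mol for the barrier in electronic energy above the complex of the two partners at ωB97X-D/def2-TZVP//B3LYP-D3(BJ)/def2-SVP in the gas phase proved 1.8 kcal/mol too high, which counts as a hit.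

What do the two contacts measure at the saddle point? The optimised structure has C6-C4 at 2.39 Å at the transition state. The forecast of 2.20 Å for C6-C4 proved 0.19 Å too short. The other contact stands at C9-C3 at 2.47 Å. The forecast of 2.50 Å for C9-C3 proved 0.03 Å too long, which counts as a hit. The closed ring shows C6-C4 at 1.55 Å at the product end of the path and C9-C3 at 1.57 Å.

How does the path run, and how much charge passes between the molecules on the way? The bond orders are of Wiberg's kind, in the IAO basis and the charges are IAO charges, at B3LYP-D3(BJ)/def2-SVP. Along the path the bonds change in one stage, and along the path C6-C4 and C9-C3 change together. On the charge, partner A has given up 0.18 e of charge at the transition state, and partner B has taken up 0.18 e of charge at the transition state.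

Last comes the place of the transition state on the path. The two new contacts show a bond order of 0.27 for C6-C4 at the transition state and a bond order of 0.26 for C9-C3. Among the bonds present from the start, the structure has a bond order of 1.32 for C6-N1 and a bond order of 1.57 for C4-C3. On average the two forming bonds stand at 27% of their change in bond order. The blind forecast that the transition state would be early holds: the transition state is early.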